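`COc1ccc([N:3]=[N+:7]=[N-:8])cc1.C[C:5]1=[CH:2]C1`

The aryl ring sits directly on N3, and a methoxy group stands on the ring carbon para to that attachment. N7 and N8 carry no substituent, and N8 is the terminal nitrogen of the chain. On the other reacting pair of atoms, C5 bears a methyl group and C2 bears one hydrogen, and a methylene carbon links the two. One molecule is therefore para-methoxyphenyl azide, `COc1ccc([N:3]=[N+:7]=[N-:8])cc1`, a linear chain of three nitrogens drawn with a formal positive charge on N7 and a formal negative charge on N8. The other is methylcyclopropene, `C[C:5]1=[CH:2]C1`, a three-membered ring with its double bond between C5 and C2.

The bond N3-C5 forms between the aryl-bearing nitrogen and the methyl-bearing carbon, and the bond N8-C2 forms between the terminal nitrogen and the hydrogen-bearing carbon. In the same step, N3-N7 drops to a single bond, and C5-C2 drops to a single bond. All three nitrogens stay in the product, and the formal charges are gone: N7 and N8 are drawn there with a double bond between them.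

The product, `COc1ccc([N:3]2[N:7]=[N:8][C@H:2]3C[C@:5]32C)cc1`, is bicyclic, with a five-membered ring fused to a three-membered ring. The five-membered ring runs from N3 through N7, N8, C2 and C5 back to N3. The three-membered ring consists of C2, C5 and the methylene carbon, and the two rings share the edge between C2 and C5. The aryl ring, with its para methoxy group, stays on N3, which is now a ring nitrogen. The methyl group stays on C5, which is bonded to N3, C2 and the methylene carbon as well. C2 keeps its hydrogen, and both C2 and C5 are drawn as stereocentres.

This reaction's class has a card, which rests on 52 reactions of our own computing; each is, as drawn, a 1,3-dipolar cycloaddition of an azide to an alkene, and has a path that joins its two ends; all of them pair an azide with a cyclopropene. A barrier counts from the separated molecules; all energies are electronic, at ωB97M-V/def2-TZVP//B3LYP-D3(BJ)/def2-SVP in the gas phase. The card's barriers have a median of 14.8 kcal/mol; eight of ten lie between 13.7 kcal/mol and 15.8 kcal/mol. Tried on its own members, each left out in turn, the median of the others misses the calculated barrier by 0.9 kcal/mol on the mean; 90% of these estimates lie within two kcal/mol. For this reaction the estimate, the median of the other members, is 14.8 kcal/mol. The barrier from the calculation itself is 14.4 kcal/mol. Among the card's barriers this one lies inside the span that holds eight of ten. The estimate missed by 0.4 kcal/mol, too high; that is smaller than the card's mean error of 0.9 kcal/mol. At the saddle point, for N3-C5 the card's middle eight tenths run from 2.21 Å to 2.31 Å, the card's estimate is 2.25 Å, the calculated length 2.29 Å; for N8-C2 the card's middle eight tenths run from 2.19 Å to 2.26 Å, the card's estimate is 2.23 Å, the calculated length 2.20 Å. Judged by how far the bond changes have come, the transition state is early.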